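`COc1cccc([C:4]2=[C:1](Cl)[C:2](=O)[C:8](=[O:5])[N:7]2C)c1>>COc1cccc(/[C:4]([C:1](Cl)=[C:2]=O)=[N:7]\C)c1.[C-:8]#[O+:5]`

`C[N:7]1[C:8](=[O:5])[C:2](=O)[C:1](Cl)=[C:4]1c1c(F)c(F)c(F)c(F)c1F>>C/[N:7]=[C:4](\c1c(F)c(F)c(F)c(F)c1F)[C:1](Cl)=[C:2]=O.[C-:8]#[O+:5]`

Taken from left to right as drawn, the one reaction is a loss of carbon monoxide from a pyrrole-2,3-dione to an imidoylketene and so is the other.

The 3-methoxyphenyl member and the pentafluorophenyl member differ in a single group, the aryl ring on C4: a phenyl ring that carries a methoxy group in the 3-methoxyphenyl member, and a phenyl ring with fluorine on every free position in the pentafluorophenyl member. On the left-hand side of each reaction stands one molecule, a five-membered ring of N7, C8, C2, C1 and C4, with a methyl group on N7, chlorine on C1, a carbonyl oxygen on C2 and O5 on C8. On the right-hand side stand two molecules: an open-chain imidoylketene and carbon monoxide, which is made up of C8 and O5. The bond changes are the same in both members. N7-C8 and C8-C2 are gone, and the five-membered ring with them. N7-C4 rises to a double bond, and C2-C1 rises to a double bond. C1-C4 drops to a single bond. C8-O5 rises to a triple bond. The changed group stands directly on C4 on both sides, and C4 is an atom whose bonds change. On the left-hand side C4 is a ring carbon bonded to N7 and C1; on the right-hand side it is the imine carbon, still bonded to N7 and C1. The methoxy group and the fluorines stand further off, on the aryl ring.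

What is compared throughout is the electronic reaction energy at B3LYP-D3(BJ)/def2-SVP; either member's reaction energy is a difference between the separate, relaxed molecules of the two sides: right-hand side less left-hand side; lower means more negative or less positive, and a lower member is named only where the two differ by more than 1.0 kcal/mol; reactants and products keep their gas-phase structures, and the solvent model is applied to these in a single-point calculation.

The 3-methoxyphenyl member's reaction energy in the gas phase amounts to 47.3 kcal/mol, the pentafluorophenyl member's to 43.8 kcal/mol, so that the pentafluorophenyl member lies 3.5 kcal/mol lower.

Taken in a conductor-like polarizable continuum model of acetonitrile, the reaction energy is 52.0 kcal/mol in the 3-methoxyphenyl member's case and 48.3 kcal/mol in the pentafluorophenyl member's: the pentafluorophenyl member is lower in reaction energy by 3.7 kcal/mol.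

Run the pentafluorophenyl member's reaction forwards and the 3-methoxyphenyl member's backwards, on paper: the energy of that exchange is the pentafluorophenyl member's reaction energy less the 3-methoxyphenyl member's.

From the gas phase to the conductor-like model of acetonitrile, +4.7 kcal/mol is the shift of the 3-methoxyphenyl member's reaction energy and +4.5 kcal/mol that of the pentafluorophenyl member's: the difference goes from -3.5 kcal/mol to -3.7 kcal/mol, a change of 0.2 kcal/mol.

The count for this class covers 202 pairs built from 139 reactions: 0.7 kcal/mol is the median size of a difference's change, 4.5 kcal/mol that of a reaction energy's shift; in eight pairs out of ten the change is 1.6 kcal/mol or less; of 150 pairs with a lower member in the gas phase, that member is still the lower in the conductor-like model of acetonitrile in 135, the other one in none, and the call is too close in 15; this pair was itself counted.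

On a further pair from this class, no correction is applied: the difference in the gas phase is taken over in the conductor-like model of acetonitrile, and eight times out of ten that misses by 1.6 kcal/mol or less; the ranking is kept in 135 of 150 ranked pairs; the 0.7 kcal/mol of a difference compares with 4.5 kcal/mol for a reaction energy on its own: at least double; the accuracy of the continuum model is not what these counts test.

This pair's own difference changes by 0.2 kcal/mol between the two settings, within the rule's 1.6 kcal/mol; and the pentafluorophenyl member keeps the lower reaction energy from the gas phase to the conductor-like model of acetonitrile.

How often such an estimate holds was counted on some computed cases of the class; for further cases it may hold less often.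

B3LYP-D3(BJ)/def2-SVP puts the gas-phase reaction energies too high: on the same geometries ωB97M-V/def2-TZVP gives +36.7 kcal/mol for the 3-methoxyphenyl member and +33.5 kcal/mol for the pentafluorophenyl member.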